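`O=[N+]([O-])c1cccc([S@@:4](=O)[O:9][CH2:5][C:6]#[CH:3])c1`

Start at the sulfur, because everything happens around it. S4 carries the aryl ring, with a nitro group meta to it, plus one doubly bonded oxygen and O9. O9 links on to C5, a methylene end, and C5 is joined to C6, which is triple-bonded to the terminal carbon C3. The step as drawn is `O=[N+]([O-])c1cccc([S@@:4](=O)[O:9][CH2:5][C:6]#[CH:3])c1>>O=[N+]([O-])c1cccc([S@:4](=O)([CH:3]=[C:6]=[CH2:5])=[O:9])c1`. As drawn, from left to right, this step is a [2,3] rearrangement of a propargyl sulfinate to an allenyl sulfone.

Reading the two sides, C3-S4 forms and C5-O9 breaks in the same step. C3, C6 and C5 end up as an allene, and O9 is a second doubly bonded oxygen on sulfur. At the transition state the reacting atoms form a ring of five atoms.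

From the structures one would expect this step to release energy. The forecaster reasoned that a sulfone with two strong sulfur-oxygen double bonds should be much more stable than a sulfinate ester with one oxygen tied to carbon by a weaker single bond. It also thought the new C3-S4 bond would be sturdier than the bonding lost at sulfur, a mistaken premise, since sulfur loses no bond and the one that breaks is C5-O9. The forecaster judged that the allene would give part of that gain back. For the barrier, the forecaster pictured a well organized ring with little charge separation. It expected the chain to bring C3 near sulfur at little cost. It reasoned that the nitro group would pull electron density from sulfur and raise the barrier a little.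

For the numbers, energies are given in electronic energy at ωB97M-V/def2-TZVP//B3LYP-D3(BJ)/def2-SVP in the gas phase, unless something else is named, and a barrier is counted from the reactant at its lowest located minimum. The calculation finds a barrier in electronic energy above the reactant at its lowest located minimum at ωB97M-V/def2-TZVP//B3LYP-D3(BJ)/def2-SVP in the gas phase that comes to 28.7 kcal/mol. The blind forecast of 27.0 kcal/mol for the barrier in electronic energy above the reactant at its lowest located minimum at ωB97M-V/def2-TZVP//B3LYP-D3(BJ)/def2-SVP in the gas phase lies 1.7 kcal/mol under the calculated value and counts as a hit.

Now the kind of energy. With zero-point energy included, the same saddle point shows a barrier in electronic energy with zero-point energy above the reactant at its lowest located minimum at ωB97M-V/def2-TZVP//B3LYP-D3(BJ)/def2-SVP in the gas phase that comes to 28.3 kcal/mol. In enthalpy the count is a barrier in enthalpy above the reactant at its lowest located minimum at ωB97M-V/def2-TZVP//B3LYP-D3(BJ)/def2-SVP in the gas phase that comes to 27.5 kcal/mol. The harmonic treatment brings a barrier in free energy (harmonic, 1 atm) above the reactant at its lowest located minimum at ωB97M-V/def2-TZVP//B3LYP-D3(BJ)/def2-SVP in the gas phase that comes to 30.6 kcal/mol. Taking the low modes after Grimme, the saddle point stands at a barrier in free energy (low modes after Grimme, 1 atm) above the reactant at its lowest located minimum at ωB97M-V/def2-TZVP//B3LYP-D3(BJ)/def2-SVP in the gas phase that comes to 29.7 kcal/mol.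

A standard state is the agreed concentration at which a dissolved species is taken to stand when its free energy is quoted. On the molar scale the harmonic treatment has a barrier in free energy (harmonic, 1 M) above the reactant at its lowest located minimum at ωB97M-V/def2-TZVP//B3LYP-D3(BJ)/def2-SVP in the gas phase that comes to 30.6 kcal/mol. The Grimme treatment on that scale leaves a barrier in free energy (low modes after Grimme, 1 M) above the reactant at its lowest located minimum at ωB97M-V/def2-TZVP//B3LYP-D3(BJ)/def2-SVP in the gas phase that comes to 29.7 kcal/mol.

The path itself offers a second place to start the count, and from there the computed climb is a barrier in electronic energy above the minimum at the reactant end of the path at ωB97M-V/def2-TZVP//B3LYP-D3(BJ)/def2-SVP in the gas phase that comes to 28.7 kcal/mol.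

Now where the step leads. The step ends on a -13.8 kcal/mol reaction energy in electronic energy between the minima at the two ends of the path at ωB97M-V/def2-TZVP//B3LYP-D3(BJ)/def2-SVP in the gas phase. The count also shows a -13.8 kcal/mol reaction energy in electronic energy between the separate, relaxed molecules of the two sides at ωB97M-V/def2-TZVP//B3LYP-D3(BJ)/def2-SVP in the gas phase. The path carries a -1.5 kcal/mol reaction energy in electronic energy between the minima at the two ends of the path at B3LYP-D3(BJ)/def2-SVP in the gas phase. The blind forecast of -26.0 kcal/mol for the reaction energy in electronic energy between the separate, relaxed molecules of the two sides at ωB97M-V/def2-TZVP//B3LYP-D3(BJ)/def2-SVP in the gas phase lies 12.2 kcal/mol under the calculated value.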